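`C[C:9]1=[C:8](c2cccc(F)c2)[C@@H:4]2CC[C@H:3]1[C:7]2=[O:1]>>C[C:9]1=[CH:3]CC[CH:4]=[C:8]1c1cccc(F)c1.[C-:7]#[O+:1]`

`C[C:9]1=[C:8](Cl)[C@@H:4]2CC[C@H:3]1[C:7]2=[O:1]>>C[C:9]1=[CH:3]CC[CH:4]=[C:8]1Cl.[C-:7]#[O+:1]`

Read from left to right, both reactions drawn here are of one class: each is a cheletropic loss of carbon monoxide from a cyclic ketone to a diene.

One group separates the two structures: C8 carries a 3-fluorophenyl ring in the 3-fluorophenyl member and a chlorine atom in the chloro member. Everything else in the two reactants is drawn alike. Each reactant is a bridged bicyclic ketone, a six-membered carbocycle with two opposite ring carbons spanned by a one-carbon carbonyl bridge. The bridge atom is C7, double-bonded to O1, and the two bridgeheads it joins are C3 and C4. On one side of the bridgeheads run two methylene carbons. On the other side stands the double bond C8-C9, with C9 bonded to C3 and bearing a methyl group, and C8 bonded to C4. In both reactions two bonds break, C4-C7 and C3-C7, and none forms. C4-C8 rises to a double bond, C3-C9 rises to a double bond, and C8-C9 drops to a single bond. The changed group therefore stands on an atom that neither gains nor loses a neighbour as drawn, and that atom is directly bonded to C4, which loses its bond to C7. One product of each reaction is carbon monoxide, holding C7 and O1 in a triple bond with formal charges. The other is a cyclohexadiene with the methyl group on C9 and the changed group on C8.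

One set of geometries, from the gas phase, serves both media; every barrier below is an electronic energy at B3LYP-D3(BJ)/def2-SVP; the zero of both barriers is the reactant at its lowest located minimum; a gap is called only where it is larger than 1.0 kcal/mol.

In the gas phase the calculation gives 36.5 kcal/mol for the 3-fluorophenyl member and 35.3 kcal/mol for the chloro member; the chloro member's is the lower by 1.2 kcal/mol.

The 3-fluorophenyl member comes to a barrier of 38.7 kcal/mol in a conductor-like polarizable continuum model of acetonitrile, the chloro member to one of 37.0 kcal/mol; the gap is 1.7 kcal/mol, and the lower barrier is the chloro member's.

Between the gas phase and the conductor-like model of acetonitrile the two barriers move by +2.2 kcal/mol (the 3-fluorophenyl member) and +1.7 kcal/mol (the chloro member); taken as the chloro member's barrier less the 3-fluorophenyl member's, the gap is -1.2 kcal/mol in the gas phase and -1.7 kcal/mol in the conductor-like model of acetonitrile, a move of 0.5 kcal/mol.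

With 320 pairs of 264 reactions of this class counted, a barrier's move has a median size of 2.0 kcal/mol, a gap's move one of 0.3 kcal/mol, and eight of ten gaps move by no more than 0.6 kcal/mol; of the 131 pairs whose gap is called in the gas phase, the order in the conductor-like model of acetonitrile is the same in 116, the reverse in none and too close to call in 15; the class's count takes in this pair too.

When a further pair of the class is taken up, what the gap is in the gas phase serves as the estimate in the conductor-like model of acetonitrile, and eight of ten stay within 0.6 kcal/mol of that; against a gap's 0.3 kcal/mol, a barrier's own median move is 2.0 kcal/mol: twice as much or more; none of these numbers says how accurate the continuum model is.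

Worked on this pair: a move of 0.5 kcal/mol, within the allowance of 0.6 kcal/mol; the order of the two holds, with the chloro member the lower in the gas phase as in the conductor-like model of acetonitrile.

How often such an estimate holds was counted on some computed cases of the class; for further cases it may hold less often.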